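The bonds to be made and broken are named by the labels of `C[S@@:7](=O)c1cc(F)cc(F)c1.C[C:6](=[O:2])[O:8][OH:3]>>C[S@@:7](=O)(c1cc(F)cc(F)c1)=[O:3].C[C:6]([OH:2])=[O:8]`: S7-O3 and H3-O2 form, and O3-H3 and O3-O8 break.

The step drawn here, read from left to right, is an oxidation of a sulfoxide to a sulfone by a peracid. The barrier is computed for the neutral sulfoxide and the neutral peracid in the gas phase, so it gives no rate, and this step alone does not show how a sulfoxide compares with its sulfide.

The sulfoxide `C[S@@:7](=O)c1cc(F)cc(F)c1` carries three groups at its sulfur atom S7: a methyl group, one oxygen joined by a double bond as drawn, and a benzene ring. That six-membered ring bears two fluorine atoms, each meta to the carbon joined to S7. S7 has a defined configuration in the drawing. The peracid `C[C:6](=[O:2])[O:8][OH:3]` is peracetic acid. Its carbon C6 bears a methyl group, a double bond to O2 and a single bond to O8; O8 is joined to O3, and O3 carries the hydrogen H3. Read along the peracid, O2, C6, O8, O3 and H3 lie in one chain. O3 is the oxygen that passes to S7, and H3 passes to O2 at the other end of that chain. The drawn bonds at C6 change as well: O8-C6 rises to a double bond, and C6-O2 drops to a single bond. In the sulfone `C[S:7](=O)(=[O:3])c1cc(F)cc(F)c1`, S7 now bears two doubly bonded oxygens, O3 and the oxygen of the sulfoxide. The other product, acetic acid `C[C:6](=[O:8])[OH:2]`, has O2 bearing the former H3 and O8 as its carbonyl oxygen.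

Barriers from the separated molecules, in electronic energy, in the gas phase, on geometries optimised at B3LYP-D3(BJ)/def2-SVP. This step's barrier is 7.0 kcal/mol at B3LYP-D3(BJ)/def2-SVP and 19.3 kcal/mol at ωB97M-V/def2-TZVP: it moves by +12.3 kcal/mol. For that change the class's median is +11.9 kcal/mol over 44 steps computed alike; eight of ten lie between +11.0 kcal/mol and +13.0 kcal/mol; this step lies inside that span. Add the class's median to a barrier at B3LYP-D3(BJ)/def2-SVP: in eight of ten or more of these steps the sum lay within 1.1 kcal/mol of the barrier at ωB97M-V/def2-TZVP; on a next step of the class allow for as much. With nothing added this step's barrier at B3LYP-D3(BJ)/def2-SVP lies 12.3 kcal/mol from the one at ωB97M-V/def2-TZVP; the class's median brings it to 18.9 kcal/mol, which is 0.4 kcal/mol off: within the allowance. None of the 44 steps counted is this step.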